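In the alkene `C/[CH:1]=[CH:5]/OC(F)(F)F`, C5 carries a trifluoromethoxy group and a hydrogen, and C1 carries a methyl group and a hydrogen. The azide `COC[N:6]=[N+:8]=[N-:3]` is a chain of three nitrogens: N6 bears the methoxymethyl group, N8 stands in the middle with a formal positive charge, and N3 is the terminal atom with a formal negative charge. The reaction as drawn is `COC[N:6]=[N+:8]=[N-:3].C/[CH:1]=[CH:5]/OC(F)(F)F>>COC[N:6]1[N:8]=[N:3][C@@H:1](C)[C@@H:5]1OC(F)(F)F`. Two bonds form, N6-C5 and N3-C1, and no bond is drawn as breaking. C5-C1 drops to a single bond, and so does N6-N8. At the transition state the reacting atoms form a ring of five atoms: N6, N8, N3, C1 and C5. In the product `COC[N:6]1[N:8]=[N:3][C@@H:1](C)[C@@H:5]1OC(F)(F)F`, N6 is bonded to its group, to N8 and to C5, while N3 is double-bonded to N8 and single-bonded to C1. The trifluoromethoxy group therefore ends up on the ring carbon joined to N6, and the methyl group on the ring carbon joined to N3.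

The alkene is the same in all four members, and the one position that varies is the group on N6, directly on a reacting atom. The other three azides are `CC[N:6]=[N+:8]=[N-:3]`, the ethyl member, `C=CC[N:6]=[N+:8]=[N-:3]`, the allyl member, and `CC(C)[N:6]=[N+:8]=[N-:3]`, the isopropyl member. Three of the four groups join N6 through a methylene carbon. That carbon bears an oxygen in the methoxymethyl member, a methyl group in the ethyl member and a vinyl group in the allyl member. In the isopropyl member, the carbon on N6 bears two methyl groups and one hydrogen.

What should the group on N6 do to the barrier? The forecaster reasoned that the ether oxygen on C5 would push electron density toward C1. It reasoned that C1 would then be the nucleophilic end of the alkene and would take the electrophilic N3. The forecaster concluded that the azide would act mainly as the acceptor and the alkene as the donor. Any group that lowered the empty orbital of the azide should then lower the barrier. The oxygen of the methoxymethyl group was thought to withdraw density inductively, and that group should give the lowest barrier. The allyl group should be mildly withdrawing relative to a saturated chain, and it should sit just below ethyl. Ethyl would serve as the plain donating reference. Isopropyl would be the strongest donor of the four and should raise the empty orbital of the azide. The forecaster judged that isopropyl would also be the hardest group to bring up to C5, the carbon with the trifluoromethoxy group. The forecaster expected that the barriers would climb from methoxymethyl through allyl and ethyl to isopropyl.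

Energies now enter the argument. Unless something else is named, barriers are counted from the separated molecules and given in electronic energy, in the gas phase, at ωB97M-V/def2-TZVP//B3LYP-D3(BJ)/def2-SVP. The blind forecast that the barriers would rise in the order the methoxymethyl member, the allyl member, the ethyl member and the isopropyl member stays open: the calculation does not settle it: in rising order of the barrier in electronic energy above the separated molecules at ωB97M-V/def2-TZVP//B3LYP-D3(BJ)/def2-SVP in the gas phase: the ethyl member, 21.8 kcal/mol, and the allyl member, 22.1 kcal/mol, and the isopropyl member, 22.1 kcal/mol, and the methoxymethyl member, 22.8 kcal/mol, about the same. Across the four members the calculation finds a range of 1.0 kcal/mol between the lowest and the highest value of the barrier in electronic energy above the separated molecules at ωB97M-V/def2-TZVP//B3LYP-D3(BJ)/def2-SVP in the gas phase in the series. Beside it stands a range of 1.3 kcal/mol between the lowest and the highest value of the barrier in electronic energy above the separated molecules at B3LYP-D3(BJ)/def2-SVP in the gas phase in the series.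

Which other quantity varies from member to member? The reaction energy is the next thing to ask about. Closing the ring gives a reaction energy for the methoxymethyl member of -36.6 kcal/mol in electronic energy between the separate, relaxed molecules of the two sides at ωB97M-V/def2-TZVP//B3LYP-D3(BJ)/def2-SVP in the gas phase. Beside it stands a reaction energy for the ethyl member of -36.9 kcal/mol in electronic energy between the separate, relaxed molecules of the two sides at ωB97M-V/def2-TZVP//B3LYP-D3(BJ)/def2-SVP in the gas phase. Then comes a reaction energy for the allyl member of -35.5 kcal/mol in electronic energy between the separate, relaxed molecules of the two sides at ωB97M-V/def2-TZVP//B3LYP-D3(BJ)/def2-SVP in the gas phase. The remaining case is a reaction energy for the isopropyl member of -35.7 kcal/mol in electronic energy between the separate, relaxed molecules of the two sides at ωB97M-V/def2-TZVP//B3LYP-D3(BJ)/def2-SVP in the gas phase.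

What do the bonds look like at the saddle point? The bond orders are of Wiberg's kind, in the IAO basis and the charges are IAO charges, at B3LYP-D3(BJ)/def2-SVP. The transition state is early in all four members. N6-C5 has made 30% of its change in bond order at the transition state of the methoxymethyl member, and N3-C1 has made 38% of its change in bond order. N6-C5 has made 31% of its change in bond order at the transition state of the ethyl member, and N3-C1 has made 38% of its change in bond order. N6-C5 has made 31% of its change in bond order at the transition state of the allyl member, and N3-C1 has made 37% of its change in bond order. N6-C5 has made 31% of its change in bond order at the transition state of the isopropyl member, and N3-C1 has made 38% of its change in bond order.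

How far apart are the two atoms at the varied end of the ring? The optimised structures have an N6-C5 distance of 2.15 Å at the transition state of the methoxymethyl member and an N6-C5 distance of 2.14 Å at the transition state of the ethyl member. The other two azides have an N6-C5 distance of 2.14 Å at the transition state of the allyl member and an N6-C5 distance of 2.13 Å at the transition state of the isopropyl member.

The last quantity is the charge on the atom that carries the varied group. The calculation assigns a charge of -0.24 e on N6 at the transition state of the methoxymethyl member and a charge of -0.22 e on N6 at the transition state of the ethyl member. For the remaining two azides it assigns a charge of -0.22 e on N6 at the transition state of the allyl member and a charge of -0.22 e on N6 at the transition state of the isopropyl member.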